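In the azide `Fc1c(F)c(F)c([N:7]=[N+:8]=[N-:5])c(F)c1F` a pentafluorophenyl ring sits on N7, with a fluorine atom on each of the five remaining ring carbons. N7 is joined to N8, which is joined to the terminal N5; as drawn, N8 carries a positive formal charge and N5 a negative one. In the alkene `C[C:9](C)=[CH:1]CC#N` the double bond links C9 and C1. C9 bears two methyl groups; C1 bears one hydrogen and a methylene group that carries the cyano group. The two alkene carbons thus differ, and the drawing pairs N7 with C1 and N5 with C9. The product as drawn is `C[C:9]1(C)[N:5]=[N:8][N:7](c2c(F)c(F)c(F)c(F)c2F)[C@H:1]1CC#N`, with a five-membered ring made of C9, N5, N8, N7 and C1 and no formal charge anywhere. This ring holds three nitrogen atoms in a row, N7, N8 and N5, between C1 and C9, and in it N5 and N8 share a double bond. It keeps both methyl groups on C9, the hydrogen and the cyano-bearing side chain on C1, and the aryl group on N7. No bond to the aryl ring's carbons or fluorines forms or breaks as drawn, and none to the cyano group. Two bonds form, N7-C1 and N5-C9. N7-N8 drops to a single bond, and C1-C9 drops to a single bond. As drawn, from left to right, this step is a 1,3-dipolar cycloaddition of an azide to an alkene. Here the level is B3LYP-D3(BJ)/def2-SVP in the gas phase, energies are told in electronic energy and a barrier is measured from the complex of the two partners, save where something else is named. Bond orders are Wiberg bond orders in the IAO basis and charges are IAO charges. The atoms to watch along the path are N7 and C1 on the one side of the new ring and N5 and C9 on the other. At 27% of the stretch of the path in which the bonds change, the electronic energy at B3LYP-D3(BJ)/def2-SVP in the gas phase is 18.4 kcal/mol above the complex of the two partners, with N7-C1 at 2.31 Å (bond order 0.17), N5-C9 at 2.27 Å (0.20). Where does the transition state lie on this stretch? The transition state is reached at 43% of the stretch of the path in which the bonds change. How high does the path climb there? The climb comes out as a barrier of 20.3 kcal/mol at B3LYP-D3(BJ)/def2-SVP in the gas phase, in electronic energy, above the complex of the two partners. Beside it stands a barrier of 25.4 kcal/mol at ωB97M-V/def2-TZVP//B3LYP-D3(BJ)/def2-SVP in the gas phase, in electronic energy, above the complex of the two partners. How far have the two forming bonds come at the transition state? At the transition state the two forming bonds stand, on average, at 35% of their change in bond order; under 40% counts as early and over 60% as late, so it is early; the per cent of the stretch measures something else, the place on the way. Along the path the bonds change in one stage. The bonds to look at again are N7-C1 and N5-C9. At 100% of the stretch of the path in which the bonds change, the electronic energy at B3LYP-D3(BJ)/def2-SVP in the gas phase is 8.6 kcal/mol below the complex of the two partners, with N7-C1 at 1.60 Å (bond order 0.89), N5-C9 at 1.53 Å (0.93). From the point at 100% of that stretch the energy has 9.8 kcal/mol yet to fall to the minimum at the product end of the path. The calculation gives a reaction energy of -18.4 kcal/mol at B3LYP-D3(BJ)/def2-SVP in the gas phase, in electronic energy, between the minima at the two ends of the path.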